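What happens in this step, read from its structures, and what barrier do I allow for on a next step of its kind?

Look at the groups on the reacting atoms in `C[Si](C)(C)O/[CH:9]=[CH:2]\[CH2:3][N:6]=[N+:4]=[N-:1]>>C[Si](C)(C)O[C@H:9]([CH:2]=[CH2:3])[N:1]=[N+:4]=[N-:6]`: C9 carries a trimethylsilyloxy group and one hydrogen, and C3, a methylene, carries the azide through N6.

As drawn, from left to right, this step is a [3,3]-sigmatropic shift of an allylic azide (Winstein rearrangement).

The carbon chain between those two ends is three atoms long: C9 is double-bonded to C2, C2 is single-bonded to C3, and the oxygen and C3 stand on the same side of that double bond. The azide is a chain of three nitrogens, N6, N4 and N1, with the positive formal charge on N4 and the negative one on its free end, N1. One bond forms and one breaks: N1-C9 forms, joining that free end to the carbon with the oxygen, and N6-C3 breaks. Along the carbon chain, C2-C9 drops to a single bond and C3-C2 rises to a double bond. In the product, `[CH2:3]=[CH:2][C@H:9]([N:1]=[N+:4]=[N-:6])O[Si](C)(C)C`, C9 is a stereocentre bearing the oxygen, a hydrogen, N1 and a vinyl group, C3 is the terminal methylene of that vinyl group, and the negative formal charge sits on N6, now the free end of the azide.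

Counted from the reactant at its lowest located minimum: electronic energies, gas phase, geometries from B3LYP-D3(BJ)/def2-SVP throughout.

-2.3 kcal/mol: by so much this step's barrier moves from B3LYP-D3(BJ)/def2-SVP, 21.0 kcal/mol, to B3LYP-D3(BJ)/def2-TZVP, 18.7 kcal/mol.

In its class 141 steps are computed alike, median move -2.2 kcal/mol; between -2.7 kcal/mol and -1.6 kcal/mol fall eight of ten moves: this step lies inside that span.

For a next step computed alike, put the B3LYP-D3(BJ)/def2-TZVP barrier at the B3LYP-D3(BJ)/def2-SVP barrier plus the class's median, allowance 0.6 kcal/mol: eight of ten or more of the steps counted came within the allowance.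

The bare distance between this step's two barriers is 2.3 kcal/mol; with the median added the sum reads 18.8 kcal/mol and misses by 0.1 kcal/mol: within the allowance.

This step is itself among the 141 steps counted.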